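The bonds that form and break in this step appear in the drawing: `[Ni:3](<-[C:4]1N(C(C)C)C=CN1C(C)C)([CH2:1][CH2:6]c1nc(/C=C/c2cc(O)c(O)cc2)ccc1)[Cl:5]>>[NiH:3]<-1([Cl:5])(<-[C:4]2N(C(C)C)C=CN2C(C)C)<-[CH:6](c2nc(/C=C/c3ccc(O)c(O)c3)ccc2)=[CH2:1]1`. As drawn, Ni3-H6 forms while C6-H6 breaks; C6 joins Ni3 as part of the bound alkene. As drawn, the step is a beta-hydride elimination at nickel. The ligands of Ni3 at the start include a diisopropyl imidazolylidene carbene and chloride. The alkyl on Ni3 runs through C1 to C6, and C6 carries a six-membered pyridine ring. At the carbon beside its nitrogen, that ring holds a styryl arm ending in a catechol ring, with hydroxyl groups on adjacent carbons. At the end, Ni3 carries the former H6, and C1 and C6 form the alkene held side-on. Though it is not drawn, at the start H6 and C6 are already held by Ni3, an agostic contact. The structures and energies rest on OrbMol v2, which is a neural network potential. The geometries and energies below belong to the start, the saddle point and the end of this single step.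

The forecaster was given the drawing, the kind of step, the method and a note on the starting form, and no number. The forecaster took the start for an agostic alkyl with a pre-activated carbon-hydrogen bond, and it judged that the step needed little more than a shift of H6 towards Ni3 and some rotation of the C1-C6 unit, which pointed to a small barrier and an early-to-middling, compact saddle point. It also reasoned that nickel forms short bonds to hydrogen and that an electron-poor, open metal favoured the transfer. The strong carbene donor seemed likely to weaken the nickel-alkyl bond and help it become a side-on alkene, and the end looked less strained, with the hydride well placed against the weak chloride donor. The pyridyl group on C6 was expected to conjugate with the forming double bond, making the alkene a better acceptor of back-donation from the metal, while its nitrogen, the styryl arm and the catechol ring were given little part. Against all this, the forecaster weighed the loss of a carbon-hydrogen bond and the agostic contact in exchange for a nickel-hydrogen bond and a weaker alkene bond, a trade that it took to be about thermoneutral or slightly uphill. It therefore settled on a small barrier, an end a little above the start, and a distance between Ni3 and H6 already near its final length at the transition state.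

The calculation follows the same atoms through the step. C6-H6 is 1.22 Å at the start, and Ni3-C6 is 2.11 Å at the start. Ni3-H6 reads 1.45 Å in the transition state, against 1.63 Å at the start and 1.44 Å at the end. The guess of 1.47 Å for Ni3-H6 in the transition structure proved 0.02 Å too long. Ni3-C1 moves from 1.89 Å at the start to 2.00 Å at the transition state, and at the saddle point C1-C6 stands at 1.39 Å; it is 1.48 Å at the start and 1.36 Å at the end. Ni3-C4 measures 1.91 Å in the transition structure, against 1.96 Å at the start and 1.86 Å at the end. Ni3-Cl5 is 2.20 Å at the start, 2.25 Å at the transition state and 2.28 Å at the end. At the transition state the angle C4-Ni3-H6 comes to 85°; it is 90° at the start and 76° at the end. On Ni3, C1 lies opposite C4 at the start and the former H6 opposite Cl5 at the end; forms with the ligands rearranged were not computed. The saddle-point length of C6-H6 is left out, as the method fixes it less well. All three points were computed with paired spins, as a singlet.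

The energies come last. OrbMol v2 aims to copy ωB97M-V/def2-TZVPD, and a small network taught at this level on like steps corrected its electronic energies. The electronic energies hold no zero-point energy, while a hydrogen moves in this step. Counting starts at the starting minimum, in gas-phase electronic energy. The computation gives an activation barrier of 3.0 kcal/mol. A single initial conformer stands behind the barrier. The forecast of 5.5 kcal/mol for the barrier lay 2.5 kcal/mol too high. The end lies 1.4 kcal/mol above the start. On the end minus the start the forecaster named 2.0 kcal/mol, which is 0.6 kcal/mol too high. In one direction, forward or back, the barrier is near the method's error.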